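Start with what is drawn. The diene `[CH2:6]=[C:2](C)/[CH:7]=[CH:5]/C` carries a methyl group on the inner carbon C2 and another on the terminal carbon C5. Its other terminus, C6, is a bare methylene end, and C7 carries only a hydrogen. The partner `[CH2:4]=[CH:9]C(=O)OC` has the ester group on C9, and its other alkene carbon, C4, is a methylene end. So one end of each molecule bears a substituent and the other end bears none, and the two molecules can meet in two ways.

Two bonds form in every case, and the fork lies in which ends are joined. Path 3 and path 4 form C6-C9 and C5-C4. Path 1 and path 2 form C6-C4 and C5-C9. In all four, C2-C7 rises to a double bond, while C6-C2, C7-C5 and C9-C4 each drop to a single bond. The reaction of path 3, with its labels, is `C[C:2](=[CH2:6])/[CH:7]=[CH:5]/C.COC(=O)[CH:9]=[CH2:4]>>COC(=O)[C@@H:9]1[CH2:6][C:2](C)=[CH:7][C@H:5](C)[CH2:4]1`, and that of path 1 is `C[C:2](=[CH2:6])/[CH:7]=[CH:5]/C.COC(=O)[CH:9]=[CH2:4]>>COC(=O)[C@H:9]1[C@@H:5](C)[CH:7]=[C:2](C)[CH2:6][CH2:4]1`. Path 4 leads to `COC(=O)[C@H]1CC(C)=C[C@H](C)C1` and path 2 to `COC(=O)[C@@H]1CCC(C)=C[C@H]1C`.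

Each product is a ring of six carbons. Where C6 is joined to C9, the ester-bearing carbon and the methyl-bearing C5 both sit on C4, with one ring carbon between them. Where C5 is joined to C9, those two carbons are direct neighbours in the ring. Each pair of paths then splits by shape at the transition state: path 3 and path 1 are endo, path 4 and path 2 are exo. In all four the ester carbonyl group is s-cis to the reacting C9-C4 double bond, and in all four the reacting atoms form a ring of six atoms.

The forecaster reasoned that the two methyl groups would together place the largest orbital coefficient of the diene on C5, which is probably mistaken, as in the usual picture both place the largest HOMO coefficient on C6. From that premise it reasoned that C5 should pair with the ester-bearing C9 and that this orbital match should put paths 1 and 2 below paths 3 and 4, though matching the largest coefficient with C9 is a mistake, as the partner's larger LUMO coefficient is on C4. The forecaster judged that the contact between the ester group and the methyl group on C5 would cost less than the match would gain. The forecaster expected that within each pair the endo arrangement would have the lower barrier through overlap of the ester carbonyl with the pi system developing at C7 and C2. The forecaster expected that the barriers would rise in the order path 1, path 2, path 3 and path 4.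

The level is ωB97M-V/def2-TZVP//B3LYP-D3(BJ)/def2-SVP in the gas phase and the energies are given in electronic energy, unless something else is named; a barrier is counted from the separated molecules. The blind forecast that the barriers would rise in the order path 1, path 2, path 3 and path 4 holds as far as the calculation tells them apart: in rising order of the barrier in electronic energy above the separated molecules at ωB97M-V/def2-TZVP//B3LYP-D3(BJ)/def2-SVP in the gas phase: path 1, 15.5 kcal/mol; path 2, 16.7 kcal/mol, and path 3, 17.2 kcal/mol, about the same; path 4, 18.4 kcal/mol.

Now to the transition states themselves, one path at a time. Bond orders are Wiberg bond orders in the IAO basis, at B3LYP-D3(BJ)/def2-SVP.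

Begin with path 3, where C6 bonds to C9 and C5 to C4. C5-C4 at the transition state of path 3, 2.13 Å, is shorter than C6-C9, 2.36 Å, and on average the two forming bonds stand at 35% of their change in bond order at the transition state of path 3.

Path 1 joins the ends the other way round. C6-C4 at the transition state of path 1, 2.04 Å, is shorter than C5-C9, 2.54 Å, and C6-C4 is further along than C5-C9 at the transition state of path 1. On average the two forming bonds stand at 35% of their change in bond order at the transition state of path 1.

Path 4 has the same pairing of atoms as path 3, in the exo shape. C5-C4 at the transition state of path 4, 2.13 Å, is shorter than C6-C9, 2.37 Å, and on average the two forming bonds stand at 36% of their change in bond order at the transition state of path 4.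

Path 2 is the exo partner of path 1. C5-C9 at the transition state of path 2, 2.56 Å, is longer than C6-C4, 2.04 Å, and C6-C4 is further along than C5-C9 at the transition state of path 2. On average the two forming bonds stand at 35% of their change in bond order at the transition state of path 2.

Next, the gaps between the barriers. Of the two paths that join C5 to C9, path 1 is favoured over path 2, of the paths computed: the barrier in electronic energy above the separated molecules at ωB97M-V/def2-TZVP//B3LYP-D3(BJ)/def2-SVP in the gas phase of path 1 lies 1.2 kcal/mol below that of path 2. Setting the two endo paths side by side, the barrier in electronic energy above the separated molecules at ωB97M-V/def2-TZVP//B3LYP-D3(BJ)/def2-SVP in the gas phase of path 3 lies 1.7 kcal/mol above that of path 1. The barrier in electronic energy above the separated molecules at ωB97M-V/def2-TZVP//B3LYP-D3(BJ)/def2-SVP in the gas phase of path 4 lies 2.9 kcal/mol above that of path 1.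

How far along are the four saddle points overall? The transition state is early in all four paths. How evenly do the two new bonds share the work in each path? In rising order of the synchronicity at the transition state: path 1, 0.65, and path 2, 0.65, about the same; path 3, 0.81, and path 4, 0.84, about the same.

Now the products, set against the two starting molecules. In rising order of the reaction energy in electronic energy between the separate, relaxed molecules of the two sides at ωB97M-V/def2-TZVP//B3LYP-D3(BJ)/def2-SVP in the gas phase: path 2, -46.1 kcal/mol, and path 3, -45.9 kcal/mol, and path 4, -45.8 kcal/mol, and path 1, -45.5 kcal/mol, about the same.

The level used for the geometries gives barriers of its own. Path 3 has a 10.1 kcal/mol barrier in electronic energy above the separated molecules at B3LYP-D3(BJ)/def2-SVP in the gas phase on path 3. Path 1 has a 7.6 kcal/mol barrier in electronic energy above the separated molecules at B3LYP-D3(BJ)/def2-SVP in the gas phase on path 1. Path 4 has an 11.8 kcal/mol barrier in electronic energy above the separated molecules at B3LYP-D3(BJ)/def2-SVP in the gas phase on path 4. Path 2 has an 8.9 kcal/mol barrier in electronic energy above the separated molecules at B3LYP-D3(BJ)/def2-SVP in the gas phase on path 2.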